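A: Read the left side of `C[C@@:7]1(c2cccc([N+](=O)[O-])c2)[CH:8]=[CH:3][CH2:1][S:9]1(=O)=O>>C/[C:7](c1cccc([N+](=O)[O-])c1)=[CH:8]/[CH:3]=[CH2:1].O=[S:9]=O` first. C7 carries a methyl group and an aryl ring with a nitro group, and it is bonded to S9 and to C8. S9 carries two oxygens and is also bonded to C1, a methylene carbon. C8 and C3 each carry one hydrogen and share the double bond of the ring, and C3 is bonded to C1.

B: So a ring of five atoms with sulfur in it. What has to change on the way to the right side?

A: C7-S9 breaks and C1-S9 breaks, and S9 leaves with both of its oxygens as a molecule of its own. C7-C8 rises to a double bond, C3-C1 rises to a double bond, and C8-C3 drops to a single bond. The methyl group and the aryl ring stay on C7.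

B: The step drawn here, read from left to right, is a cheletropic loss of sulfur dioxide from a 3-sulfolene to a diene. Where do the structures come from?

A: The saddle point and the minima on both sides were optimised at B3LYP-D3(BJ)/def2-SVP, in gas phase. Every other level is a single point on those geometries.

B: Then two things are open. How far does the barrier of this one saddle point differ from level to level? And what does the step cost from one side to the other?

A: The convention comes before any number: energies are given in electronic energy at B3LYP-D3(BJ)/def2-SVP in the gas phase, unless something else is named, and a barrier is counted from the reactant at its lowest located minimum.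

B: Begin with the shifts. Which level comes first?

A: For this saddle point, going from B3LYP-D3(BJ)/def2-SVP to B3LYP/6-31G(d)//B3LYP-D3(BJ)/def2-SVP, in electronic energy in the gas phase, raises the barrier, counted from the reactant at its lowest located minimum, by 1.6 kcal/mol.

B: The next level?

A: On the same saddle point, going from B3LYP-D3(BJ)/def2-SVP to B3LYP-D3(BJ)/6-31G(d)//B3LYP-D3(BJ)/def2-SVP, in electronic energy in the gas phase, raises the barrier, counted from the reactant at its lowest located minimum, by 1.7 kcal/mol.

B: And the level after that?

A: Here, going from B3LYP-D3(BJ)/def2-SVP to B3LYP-D3(BJ)/def2-TZVP//B3LYP-D3(BJ)/def2-SVP, in electronic energy in the gas phase, raises the barrier, counted from the reactant at its lowest located minimum, by 3.6 kcal/mol.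

B: And the last one?

A: For that one, going from B3LYP-D3(BJ)/def2-SVP to M06-2X/6-31G(d)//B3LYP-D3(BJ)/def2-SVP, in electronic energy in the gas phase, raises the barrier, counted from the reactant at its lowest located minimum, by 10.4 kcal/mol.

B: What are the barriers themselves?

A: Keeping the structures of the saddle point and of the minima on both sides as B3LYP-D3(BJ)/def2-SVP gave them, the barrier in electronic energy above the reactant at its lowest located minimum in the gas phase is 18.6 kcal/mol at B3LYP-D3(BJ)/def2-SVP, 20.2 kcal/mol at B3LYP/6-31G(d), 20.3 kcal/mol at B3LYP-D3(BJ)/6-31G(d), 22.2 kcal/mol at B3LYP-D3(BJ)/def2-TZVP and 29.0 kcal/mol at M06-2X/6-31G(d).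

B: Now the two sides of the step. What separates the ring from the two products?

A: The calculation gives a reaction energy in electronic energy between the separate, relaxed molecules of the two sides at B3LYP-D3(BJ)/def2-SVP in the gas phase that comes to 6.8 kcal/mol. Next stands a reaction energy in electronic energy between the separate, relaxed molecules of the two sides at B3LYP/6-31G(d)//B3LYP-D3(BJ)/def2-SVP in the gas phase that comes to -2.2 kcal/mol. Then comes a reaction energy in electronic energy between the separate, relaxed molecules of the two sides at B3LYP-D3(BJ)/6-31G(d)//B3LYP-D3(BJ)/def2-SVP in the gas phase that comes to 8.2 kcal/mol. After it stands a reaction energy in electronic energy between the separate, relaxed molecules of the two sides at B3LYP-D3(BJ)/def2-TZVP//B3LYP-D3(BJ)/def2-SVP in the gas phase that comes to 8.2 kcal/mol. The series closes with a reaction energy in electronic energy between the separate, relaxed molecules of the two sides at M06-2X/6-31G(d)//B3LYP-D3(BJ)/def2-SVP in the gas phase that comes to 12.8 kcal/mol. Outside that comparison, ωB97M-V/def2-TZVP, which benchmarks usually find more accurate, gives this step a barrier of 32.5 kcal/mol and a reaction energy of +13.9 kcal/mol on the same geometries.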